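Let us start with what the drawing gives us: `C/[N+:2]([CH2-:7])=[CH:9]\C.C[C:5](C)=[CH:3]CC#N>>C[N:2]1[CH2:7][C@@H:3](CC#N)[C:5](C)(C)[C@H:9]1C`. The dipole `[CH2-:7]/[N+:2](C)=[CH:9]/C` has a bare methylene end at C7, a methyl-bearing end at C9, and N2 between them. The alkene `C[C:5](C)=[CH:3]CC#N` carries two methyl groups on C5 and a single cyanomethyl group on C3. Two bonds form, C7-C3 and C9-C5, while C5-C3 drops to a single bond and C9-N2 drops to a single bond. The product `C[C@H]1N(C)C[C@@H](CC#N)C1(C)C` is a ring of five atoms.

Now we swap one group. The second alkene is `C[C:5](C)=[CH:3]OC(F)(F)F`, and the dipole stays as it was. The change sits on C3, an atom that gains a bond. In the cyanomethyl member a methylene stands between C3 and the cyano group, and in the trifluoromethoxy member an oxygen is bonded directly to C3.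

What might that do? The forecaster reasoned that this dipole would engage the alkene through its own filled orbital. It expected an electron-poor alkene to suit the dipole and a lone-pair push into the double bond to hinder it. The cyano group, one carbon removed, should act only weakly by induction. The forecaster thought the trifluoromethyl group would blunt the oxygen's donation but leave a residual push into the alkene. It also expected the oxygen lone pairs to repel the dipole. The forecaster concluded that the cyanomethyl alkene would react over the lower barrier, and it guessed a size for the gap.

Here the level is ωB97M-V/def2-TZVP//B3LYP-D3(BJ)/def2-SVP in the gas phase, energies are told in electronic energy and a barrier is measured from the separated molecules, save where something else is named. The blind forecast that the cyanomethyl member would have the lower barrier holds: the barrier in electronic energy above the separated molecules at ωB97M-V/def2-TZVP//B3LYP-D3(BJ)/def2-SVP in the gas phase for the trifluoromethoxy member, -1.3 kcal/mol, is higher than that for the cyanomethyl member, -2.8 kcal/mol. On the size of the gap, the blind forecast of 2.0 kcal/mol for the gap by which the cyanomethyl member would lie below the other, both barriers taken in electronic energy above the separated molecules at ωB97M-V/def2-TZVP//B3LYP-D3(BJ)/def2-SVP in the gas phase, came out 0.5 kcal/mol too large, which counts as a hit. Written out for the pair, the barrier in electronic energy above the separated molecules at ωB97M-V/def2-TZVP//B3LYP-D3(BJ)/def2-SVP in the gas phase of the trifluoromethoxy member lies 1.5 kcal/mol above that of the cyanomethyl member.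

Let us turn to the transition states and to the bond at the changed atom. C7-C3 ends on C3, where the group was swapped, and C9-C5 ends on the carbon with the two methyl groups. How far has each come? For that question, bond orders are Wiberg bond orders in the IAO basis, at B3LYP-D3(BJ)/def2-SVP. At the transition state of the cyanomethyl member, C7-C3 and C9-C5 are about equally far along, and C7-C3 and C9-C5 are about equally far along at the transition state of the trifluoromethoxy member. Across the pair, the two members are about the same in the mean share of their change in bond order that the two forming bonds have made, the share of its change in bond order that C9-C5 has made, the share of its change in bond order that C7-C3 has made and the synchronicity, all at the transition state. On the position along the path, the transition state is early in both members.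

Where does the step end? In the calculation, the reaction energy in electronic energy between the separate, relaxed molecules of the two sides at ωB97M-V/def2-TZVP//B3LYP-D3(BJ)/def2-SVP in the gas phase for the cyanomethyl member, -77.3 kcal/mol, and that for the trifluoromethoxy member, -77.2 kcal/mol, are about the same.

For the final line on the board we go back to the barriers, and the barrier in electronic energy above the separated molecules at B3LYP-D3(BJ)/def2-SVP in the gas phase for the trifluoromethoxy member, -4.3 kcal/mol, is higher than that for the cyanomethyl member, -6.4 kcal/mol.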